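Reading `FC(F)[C:6]#[N+:1][S-:9].CC/[CH:4]=[CH:7]/C=O>>CC[C@H:4]1[C:6](C(F)F)=[N:1][S:9][C@@H:7]1C=O`, the bonds to make are C6-C4 and S9-C7, C6-N1 drops to a double bond, and C4-C7 drops to a single bond. The step drawn here, read from left to right, is a 1,3-dipolar cycloaddition of a nitrile sulfide to an alkene.

The left-hand molecule is the nitrile sulfide. Its chain runs from a difluoromethyl group to C6, then by a triple bond to N1, then by a single bond to S9. As drawn, N1 carries the formal positive charge and S9 the formal negative charge. C6 and S9 are the two atoms that take up new bonds, and N1, between them, takes on no new partner.

The right-hand molecule is an unsaturated aldehyde whose carbon-carbon double bond is C4-C7. C4 carries an ethyl group and one hydrogen. C7 carries the aldehyde group and one hydrogen, and the ethyl and aldehyde groups stand trans across the double bond as drawn.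

The drawing fixes the pairing: C6 joins C4, the carbon with the ethyl group, and S9 joins C7, the carbon with the aldehyde group. The carbon-oxygen double bond of the aldehyde, the ethyl group and the two fluorines stay as they are in the drawn structures.

The product has one new five-membered ring, made up of C4, C6, N1, S9 and C7, with a carbon-nitrogen double bond in it. The formal charges are gone. C6 now bears the difluoromethyl group outside the ring, C4 the ethyl group and C7 the aldehyde group, and C4 and C7 are now stereocentres.

Electronic energies in the gas phase, barriers from the complex of the two partners; both levels on geometries from B3LYP-D3(BJ)/def2-SVP. The two molecules first bind to a complex that lies 10.2 kcal/mol below them at B3LYP-D3(BJ)/def2-SVP; the saddle point lies above that complex and 1.0 kcal/mol below the separated molecules: hence the barriers here count from the complex. The depth of the complex is no sharp number here: in a double-zeta basis close partners borrow each other's basis functions, and that lowers both the complex and the transition state by a few kcal/mol against the separated molecules. +0.8 kcal/mol: by so much this step's barrier moves from B3LYP-D3(BJ)/def2-SVP, 9.2 kcal/mol, to B3LYP-D3(BJ)/def2-TZVP, 10.0 kcal/mol. The 667 steps of its class computed alike show +0.7 kcal/mol in the median for that change, eight of ten between +0.1 kcal/mol and +1.1 kcal/mol: this step lies inside that span. The barrier at B3LYP-D3(BJ)/def2-SVP with the class's median added came within 0.6 kcal/mol of the barrier at B3LYP-D3(BJ)/def2-TZVP in eight of ten or more of these steps: allow for as much on a next step of the class. For this step too the sum came within the allowance: 9.9 kcal/mol, 0.1 kcal/mol from its barrier at B3LYP-D3(BJ)/def2-TZVP; without the median added the miss is 0.8 kcal/mol; this step is one of the 667 steps counted.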